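Take the step as drawn: `[CH:7]#[N+:9][CH2-:1].c1ccc(C[CH:6]=[CH2:3])cc1>>c1ccc(C[C@@H:6]2[CH2:1][N:9]=[CH:7][CH2:3]2)cc1`. On the left, C7 is a terminal carbon with one hydrogen, triply bonded to N9; N9 carries the positive charge and links to the methylene end C1, which carries the negative charge. In the other partner, C3 is a terminal methylene carbon and C6 bears the only substituent, a benzyl group. On the right, the benzyl group stands on C6, C7-C3 and C1-C6 are new bonds, C7-N9 drops to a double bond, and C3-C6 drops to a single bond. The product holds a five-membered ring. As drawn, from left to right, this step is a 1,3-dipolar cycloaddition of a nitrile ylide to an alkene.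

What has to be known before an energy can be trusted as a number? The level behind it, for a start. The saddle point and the minima on both sides were optimised at B3LYP-D3(BJ)/def2-SVP, and every other level here is a single point on those structures. So how high is the barrier, and what does each of the other levels make of it? For the energies, what follows is electronic energy at B3LYP-D3(BJ)/def2-SVP in the gas phase wherever nothing else is named, with each barrier counted from the separated molecules.

The reference is a barrier of 5.8 kcal/mol at B3LYP-D3(BJ)/def2-SVP in the gas phase, in electronic energy, above the separated molecules. Take the dispersion term away and keep the basis set, and the calculation has a barrier of 11.1 kcal/mol at B3LYP/def2-SVP//B3LYP-D3(BJ)/def2-SVP in the gas phase, in electronic energy, above the separated molecules. With the dispersion term back and the basis set swapped, the figure is a barrier of 4.3 kcal/mol at B3LYP-D3(BJ)/6-31G(d)//B3LYP-D3(BJ)/def2-SVP in the gas phase, in electronic energy, above the separated molecules. A different functional with a different basis set brings a barrier of 5.8 kcal/mol at PBE0-D3(BJ)/def2-TZVP//B3LYP-D3(BJ)/def2-SVP in the gas phase, in electronic energy, above the separated molecules. Next stands a barrier of 8.7 kcal/mol at ωB97M-V/def2-TZVP//B3LYP-D3(BJ)/def2-SVP in the gas phase, in electronic energy, above the separated molecules. Then comes a barrier of 9.8 kcal/mol at ωB97X-D/def2-TZVP//B3LYP-D3(BJ)/def2-SVP in the gas phase, in electronic energy, above the separated molecules.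

And the other end of the path: what does the whole reaction come to, level by level? The reference here is a -71.1 kcal/mol reaction energy at B3LYP-D3(BJ)/def2-SVP in the gas phase, in electronic energy, between the separate, relaxed molecules of the two sides. The list goes on with a -65.4 kcal/mol reaction energy at B3LYP/def2-SVP//B3LYP-D3(BJ)/def2-SVP in the gas phase, in electronic energy, between the separate, relaxed molecules of the two sides. Then stands a -75.1 kcal/mol reaction energy at B3LYP-D3(BJ)/6-31G(d)//B3LYP-D3(BJ)/def2-SVP in the gas phase, in electronic energy, between the separate, relaxed molecules of the two sides. The next entry is a -78.3 kcal/mol reaction energy at PBE0-D3(BJ)/def2-TZVP//B3LYP-D3(BJ)/def2-SVP in the gas phase, in electronic energy, between the separate, relaxed molecules of the two sides. After it comes a -77.0 kcal/mol reaction energy at ωB97M-V/def2-TZVP//B3LYP-D3(BJ)/def2-SVP in the gas phase, in electronic energy, between the separate, relaxed molecules of the two sides. The list closes with a -75.9 kcal/mol reaction energy at ωB97X-D/def2-TZVP//B3LYP-D3(BJ)/def2-SVP in the gas phase, in electronic energy, between the separate, relaxed molecules of the two sides.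

A sceptic wants the barriers as differences too: how far, and in which direction, does each level stand from the level of the geometry? Begin with the dispersion term: at B3LYP-D3(BJ)/def2-SVP, in electronic energy, the D3(BJ) dispersion term lowers the barrier, counted from the separated molecules, by 5.3 kcal/mol. Now the basis set: set against B3LYP-D3(BJ)/def2-SVP, B3LYP-D3(BJ)/6-31G(d)//B3LYP-D3(BJ)/def2-SVP lowers the barrier, counted from the separated molecules, by 1.5 kcal/mol, both in electronic energy in the gas phase. Next, set against B3LYP-D3(BJ)/def2-SVP, PBE0-D3(BJ)/def2-TZVP//B3LYP-D3(BJ)/def2-SVP moves the barrier, counted from the separated molecules, by 0.0 kcal/mol, which counts as about the same, both in electronic energy in the gas phase. Two shifts remain. Set against B3LYP-D3(BJ)/def2-SVP, ωB97M-V/def2-TZVP//B3LYP-D3(BJ)/def2-SVP raises the barrier, counted from the separated molecules, by 2.9 kcal/mol, both in electronic energy in the gas phase. Set against B3LYP-D3(BJ)/def2-SVP, ωB97X-D/def2-TZVP//B3LYP-D3(BJ)/def2-SVP raises the barrier, counted from the separated molecules, by 4.0 kcal/mol, both in electronic energy in the gas phase.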